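The question is what difference two kinds of calculation give in the barrier of this ring closure, where the step stands among the steps of its class, and what allowance belongs to a next step of that class. In the reaction `C/[CH:3]=[C:8](/C)[C:4](O)=[C:1](N)N>>C[CH:3]1[C:1](N)(N)[C:4](O)=[C:8]1C`, two amino groups sit on C1, a hydroxyl group on C4, and one methyl group each on C8 and C3, and C3 also bears the only hydrogen on the reacting atoms. The steps classed with this one are steps that start from one molecule, taken from a public data set and computed anew; they share one pattern of bonds with it: a carbon-carbon bond forms, a carbon-carbon single bond becomes a double bond and two carbon-carbon double bonds become single bonds. For the class it counts which bonds change and which of them share an atom, nothing else in the molecule; no member has more than 10 non-hydrogen atoms. The reactant is an open-chain conjugated diene: the double bonds C3-C8 and C4-C1 are joined by the single bond C4-C8, and C1 and C3 are the two ends of this four-carbon chain. One molecule goes in and one comes out. C1-C3 forms and joins the two ends. C4-C1 drops to a single bond, C8-C3 drops to a single bond, and C4-C8 rises to a double bond. At the saddle point the reacting atoms form a ring of four atoms. The product `C[CH:3]1[C:1](N)(N)[C:4](O)=[C:8]1C` is a cyclobutene with its double bond between C4, bearing the hydroxyl group, and C8, bearing the methyl group; C1 now holds its two amino groups on a saturated ring carbon, and C3 its methyl group and hydrogen on another. Geometries from B3LYP-D3(BJ)/def2-SVP; on them electronic energies in the gas phase, barriers from the minimum at the reactant end of the path. -0.3 kcal/mol: by so much this step's barrier moves from B3LYP/def2-SVP, 42.7 kcal/mol, to B3LYP-D3(BJ)/def2-SVP, 42.4 kcal/mol. In its class, 388 steps computed alike, the same change comes to -0.5 kcal/mol in the median and to between -1.2 kcal/mol and +0.1 kcal/mol in eight of ten: this step lies inside that span. The class's median move is small, -0.5 kcal/mol, so it is the allowance that counts; for a next step computed alike expect the barrier at B3LYP-D3(BJ)/def2-SVP within 0.7 kcal/mol of its barrier at B3LYP/def2-SVP plus the class's median: eight of ten or more of the counted steps lay inside. This step's own barriers, 42.7 kcal/mol at B3LYP/def2-SVP and 42.4 kcal/mol at B3LYP-D3(BJ)/def2-SVP, differ by 0.3 kcal/mol; adding the median gives 42.2 kcal/mol and leaves 0.2 kcal/mol: within the allowance. The 388 steps counted include this step.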